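In `N#CC1CCC[C:6](=[O+:7][O-:2])[CH2:3]CC1>>N#C[C@H]1CCC/[C:6]([O:7][OH:2])=[CH:3]\CC1`, C6 is a ring carbon of an eight-membered carbocycle and carries the carbonyl oxide, with O7 bonded to it and O2 at the end of the chain. C3 is the ring methylene next to C6, and H3 is one of its two hydrogens. The cyano group sits on the ring carbon that three ring atoms separate from C6 on either side, so it is bonded to neither reacting carbon. The reactant is drawn with a positive charge on O7 and a negative charge on O2, and the product is drawn with neither. As drawn, H3-C3 breaks and H3-O2 forms. C3-C6 rises to a double bond and C6-O7 drops to a single bond.

As drawn, from left to right, this step is a 1,4-shift of a hydrogen from the syn alkyl group of a carbonyl oxide to its end oxygen. Hydrogen shifts across the eight-membered ring were not computed, so the 1,4-shift is not shown to be the fastest path of this carbonyl oxide.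

How high does the saddle point of this shift stand? Is that height one number, or does it move with the kind of energy quoted and with the point from which it is counted?

Here the level is ωB97M-V/def2-TZVP//B3LYP-D3(BJ)/def2-SVP in the gas phase, energies are told in electronic energy and a barrier is measured from the reactant at its lowest located minimum, save where something else is named. On this convention the step faces a barrier of 14.4 kcal/mol above the reactant at its lowest located minimum, in electronic energy at ωB97M-V/def2-TZVP//B3LYP-D3(BJ)/def2-SVP in the gas phase.

The first correction brings in zero-point energy, and the calculation returns a barrier of 11.8 kcal/mol above the reactant at its lowest located minimum, in electronic energy with zero-point energy at ωB97M-V/def2-TZVP//B3LYP-D3(BJ)/def2-SVP in the gas phase. Thermal terms enter with the enthalpy, where the step shows a barrier of 11.5 kcal/mol above the reactant at its lowest located minimum, in enthalpy at ωB97M-V/def2-TZVP//B3LYP-D3(BJ)/def2-SVP in the gas phase.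

The free energy of activation is the difference in Gibbs free energy between the transition state and the reactant, the quantity that enters the rate constant of transition state theory. The harmonic treatment yields a barrier of 12.4 kcal/mol above the reactant at its lowest located minimum, in free energy (harmonic, 1 atm) at ωB97M-V/def2-TZVP//B3LYP-D3(BJ)/def2-SVP in the gas phase. A separate treatment of the low modes brings a barrier of 12.2 kcal/mol above the reactant at its lowest located minimum, in free energy (low modes after Grimme, 1 atm) at ωB97M-V/def2-TZVP//B3LYP-D3(BJ)/def2-SVP in the gas phase. The standard state is the final entry on this line, and the harmonic form there shows a barrier of 12.4 kcal/mol above the reactant at its lowest located minimum, in free energy (harmonic, 1 M) at ωB97M-V/def2-TZVP//B3LYP-D3(BJ)/def2-SVP in the gas phase. The low-mode form shows a barrier of 12.2 kcal/mol above the reactant at its lowest located minimum, in free energy (low modes after Grimme, 1 M) at ωB97M-V/def2-TZVP//B3LYP-D3(BJ)/def2-SVP in the gas phase.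

There remains the starting point of the count. The path itself offers one of its own, and on that count the step shows a barrier of 14.4 kcal/mol above the minimum at the reactant end of the path, in electronic energy at ωB97M-V/def2-TZVP//B3LYP-D3(BJ)/def2-SVP in the gas phase.

The step ends at a reaction energy of -20.6 kcal/mol between the minima at the two ends of the path, in electronic energy at ωB97M-V/def2-TZVP//B3LYP-D3(BJ)/def2-SVP in the gas phase. The same path also shows a reaction energy of -18.2 kcal/mol between the minima at the two ends of the path, in electronic energy at B3LYP-D3(BJ)/def2-SVP in the gas phase.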